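How high is the barrier for `C/[CH:7]=[CH:9]/[CH:8]=[CH:1]/Cl.Fc1cc(F)cc([CH:6]=[O:5])c1>>C[C@@H:7]1[CH:9]=[CH:8][C@H:1](Cl)[O:5][C@@H:6]1c1cc(F)cc(F)c1`, and what does its transition state look like?

The forecaster judged the aldehyde a poor dienophile with no Lewis acid at hand. Before we follow that thought further, read the drawing with me, atom by atom.

As drawn, from left to right, this step is a hetero-Diels-Alder reaction of a diene with a heterodienophile.

Partner A is `C/[CH:7]=[CH:9]/[CH:8]=[CH:1]/Cl`, which bears C1, C7, C8 and C9, and partner B is `[O:5]=[CH:6]c1cc(F)cc(F)c1`, which bears O5 and C6.

The methyl group stands on C7, the chlorine on C1, and the difluorophenyl ring on C6. Two bonds form, C7-C6 and C1-O5. C9-C8 rises to a double bond, while C7-C9 and C8-C1 drop to single bonds. C6-O5 also drops to a single bond. The product is a six-membered ring that holds one oxygen.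

With the atoms named, we can return to the reasoning that a person would make from the drawing alone. The forecaster thought the diene only weakly activated as well. It reasoned that the methyl group would raise the electron density at C7, which is probably mistaken, since a methyl group pushes π density away from its own carbon, here toward C9 and C1. The forecaster expected the fluorinated ring to lower the acceptor orbital of the carbonyl group somewhat and to polarise that group toward C6. It concluded that C7 would reach toward the electrophilic C6 first, and that the oxygen would lag behind in bonding to C1. The C7-C6 distance at the transition state should therefore be clearly shorter than the C1-O5 distance. Substituents at both ends should also stretch the forming carbon-carbon bond slightly beyond an unsubstituted case. The forecaster inferred that an uncatalysed reaction of two weakly activated partners should pay for this in its barrier. Partial bonding at both centres should place the transition state roughly midway along the path.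

From here on, everything comes from the calculation, and we begin with the energy. For the energies that come next, here the level is PBE0-D3(BJ)/def2-SVP//B3LYP-D3(BJ)/def2-SVP in the gas phase, energies are told in enthalpy and a barrier is measured from the separated molecules, save where something else is named. The climb can be split into what each partner pays to bend and what the contact between them returns. The 29.9 kcal/mol of electronic energy to distort partner A, the 14.7 kcal/mol of electronic energy to distort partner B and the electronic interaction energy of -26.0 kcal/mol between them add up to the barrier of 18.6 kcal/mol in electronic energy above the separated molecules at B3LYP-D3(BJ)/def2-SVP in the gas phase.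

Now let us stay with the enthalpy and compare several methods on the same geometries. One set of structures, the saddle point and the minima on both sides as optimised at B3LYP-D3(BJ)/def2-SVP, gives a barrier in enthalpy above the separated molecules in the gas phase of 19.5 kcal/mol at B3LYP-D3(BJ)/def2-SVP, 24.1 kcal/mol at M06-2X/def2-TZVP, 20.1 kcal/mol at PBE0-D3(BJ)/def2-TZVP, 22.4 kcal/mol at ωB97X-D/def2-SVP and 17.0 kcal/mol at PBE0-D3(BJ)/def2-SVP. The blind forecast of 30.0 kcal/mol for the barrier in enthalpy above the separated molecules at PBE0-D3(BJ)/def2-SVP//B3LYP-D3(BJ)/def2-SVP in the gas phase was 13.0 kcal/mol too high.

Next, take the two new contacts one at a time, beginning with the carbon-carbon one. The optimised saddle point has C7-C6 measuring 2.05 Å at the transition state. The forecast of 2.10 Å for C7-C6 was 0.05 Å too long, which counts as a hit. Turning to the contact at the oxygen, the same structure has C1-O5 measuring 1.94 Å. The forecast of 2.30 Å for C1-O5 was 0.36 Å too long. For a yardstick, the path ends with C7-C6 measuring 1.54 Å at the product end of the path and C1-O5 measuring 1.37 Å.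

Lengths are one measure, and your second question also needs bond orders and charges, so we should fix what those words mean. Here, charges are IAO charges and bond orders are Wiberg bond orders in the IAO basis, at B3LYP-D3(BJ)/def2-SVP. At the saddle point the new contacts carry a C7-C6 bond order of 0.47 at the transition state and a C1-O5 bond order of 0.41. Within the diene frame, the same point has a C9-C8 bond order of 1.48, a C7-C9 bond order of 1.33 and a C8-C1 bond order of 1.36. The carbonyl group of the other partner shows a C6-O5 bond order of 1.36. Charge has moved between the molecules by then, and partner A has given up 0.24 e of charge at the transition state.

Now set each new bond against its whole path. C7-C6 stands at 48% of its change in bond order at the transition state, and C1-O5 stands at 39% of its change in bond order. The two forming bonds have made 43% of their change in bond order on average, and the structure has a synchronicity of 0.90 at the transition state. The blind forecast that the transition state would be central holds: the saddle point is central.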